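`C[C:2](=O)[N:3](O)[CH:8]=[O:4]`

How much does the barrier of this step depend on the kind of calculation, and what should I allow for on a next step like it?

Good question, and the answer starts from the drawing. One nitrogen, N3, bears a hydroxyl group, an acetyl group through C2 and a formyl group through C8: `C[C:2](=O)[N:3](O)[CH:8]=[O:4]>>C[C:2](=O)[O:4]/[CH:8]=[N:3]\O`. The steps of one class all share one pattern of changing bonds between the same elements; in this step a carbon-oxygen bond forms, a carbon-nitrogen bond breaks, a carbon-nitrogen single bond becomes a double bond and a carbon-oxygen double bond becomes a single bond; the members are steps that start from one molecule, taken from two public data sets and computed anew. The sorting looks at the changing bonds and at which of them share an atom, at nothing beyond in the molecule; the members hold up to 10 non-hydrogen atoms.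

The acetyl carbon C2 bears a methyl group and a carbonyl oxygen of its own, and the formyl carbon C8 bears one hydrogen and a double bond to O4. O4 is the formyl oxygen, and it takes the acetyl group from the nitrogen: C2-O4 forms and N3-C2 breaks in the same step. Between the atoms of the former formyl group and the nitrogen, N3-C8 rises to a double bond and C8-O4 drops to a single bond. At the saddle point C2, N3, C8 and O4 form a ring of four atoms. In the product O4 bears the acetyl group and C8, and C8 is double-bonded to N3, which bears the hydroxyl group.

Geometries from B3LYP-D3(BJ)/def2-SVP; on them electronic energies in the gas phase, barriers from the minimum at the reactant end of the path. At B3LYP/def2-SVP this step's barrier is 65.8 kcal/mol, at B3LYP-D3(BJ)/def2-SVP 65.3 kcal/mol: a move by -0.5 kcal/mol. Over 122 steps of the class, computed alike, that change has a median of +0.3 kcal/mol; its middle eight tenths run from -0.5 kcal/mol to +1.0 kcal/mol: this step lies at the lower edge of that span. The class's median move is small, +0.3 kcal/mol, so it is the allowance that counts; what carries over to a next step computed alike is the barrier at B3LYP/def2-SVP plus the class's median, with an allowance of 0.8 kcal/mol, as an estimate of the barrier at B3LYP-D3(BJ)/def2-SVP: it held in eight of ten or more of these steps. On this step itself the barrier at B3LYP/def2-SVP lies 0.5 kcal/mol from the one at B3LYP-D3(BJ)/def2-SVP; the median added brings it to 66.1 kcal/mol, 0.8 kcal/mol away: within the allowance; on this step the median added makes the miss larger, not smaller. This step is one of the 122 steps counted.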